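`C[CH:7]([CH3:9])[Se@:2](c1ccc(C#N)cc1)=[O:3]`

Selenium atom Se2 in `C[CH:7]([CH3:9])[Se@:2](c1ccc(C#N)cc1)=[O:3]` carries three groups as drawn: the doubly bonded oxygen O3, a benzene ring with a cyano group para to selenium, and an isopropyl group attached through its central carbon C7. Next to Se2, C7 bears a methyl group and the methyl carbon C9, and H9 is one of the three hydrogens on C9. Read along the bonds as drawn, the reacting atoms form the chain H9, C9, C7, Se2, O3, with a hydrogen at one end and an oxygen at the other. The reaction as drawn is `C[CH:7]([CH3:9])[Se@:2](c1ccc(C#N)cc1)=[O:3]>>C[CH:7]=[CH2:9].N#Cc1ccc([Se:2][OH:3])cc1`. The step drawn here, read from left to right, is a selenoxide syn elimination. On the right of the arrow stand `[CH2:9]=[CH:7]C`, in which C9-C7 rises to a double bond, and `N#Cc1ccc([Se:2][OH:3])cc1`, in which Se2-O3 drops to a single bond, O3 carries the former H9 and Se2 keeps O3 and the ring. Three bonds are marked for change: H9-O3 forms, while H9-C9 and C7-Se2 break. In the drawn structures, C7 is the carbon that loses selenium and C9 the carbon that loses H9, and these two carbons are directly bonded. Se2 and O3 stay bonded to each other on both sides of the arrow, so the oxygen that takes up H9 is the one on selenium. The ring, its cyano group and the remaining methyl group on C7 take no part in these changes. Open at this stage are where the transition state lies, how high the barrier stands and how the changes at H9 are timed.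

For the walk along the path, here the level is B3LYP-D3(BJ)/def2-SVP in the gas phase, energies are told in electronic energy and a barrier is measured from the minimum at the reactant end of the path, save where something else is named. Bond orders are Wiberg bond orders in the IAO basis. The bonds to look at are H9-O3, H9-C9 and C7-Se2, and the walk starts with their lengths and orders. 24% into the stretch of the path in which the bonds change, the electronic energy at B3LYP-D3(BJ)/def2-SVP in the gas phase stands at 8.8 kcal/mol above the minimum at the reactant end of the path; H9-O3 is 1.85 Å long (bond order 0.08), H9-C9 is 1.12 Å long (0.86), C7-Se2 is 2.31 Å long (0.67). Where does the transition state lie? The transition state comes at 57% of the stretch of the path in which the bonds change. Early or late is judged here by the bond orders: on average the three forming and breaking bonds have come 47% of their way at the transition state (early under 40%, late over 60%), which makes it central; the place on the way, in per cent of the stretch, is a second measure. The climb to the saddle point comes to a barrier of 16.9 kcal/mol above the minimum at the reactant end of the path, in electronic energy at B3LYP-D3(BJ)/def2-SVP in the gas phase. Beside it stands a barrier of 25.2 kcal/mol above the minimum at the reactant end of the path, in electronic energy at ωB97M-V/def2-TZVP//B3LYP-D3(BJ)/def2-SVP in the gas phase. Do H9-C9 and H9-O3 change together or one after the other? Along the path H9-C9 and H9-O3 change together. H9-C9 is half changed at 58% of the stretch of the path in which the bonds change, and H9-O3 is half changed at 59% of that stretch. Turning to C7-Se2, C7-Se2 is half changed at 56% of that stretch. At the transition state, H9-C9 and H9-O3 are about equally far along.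

On the far side of the transition state, the atoms to look at are H9, O3, C9 and C7. 74% into the stretch of the path in which the bonds change, the electronic energy at B3LYP-D3(BJ)/def2-SVP in the gas phase stands at 7.3 kcal/mol above the minimum at the reactant end of the path; H9-O3 is 1.01 Å long (bond order 0.73), H9-C9 is 1.70 Å long (0.13), C7-Se2 is 2.64 Å long (0.15). From the point at 74% of that stretch the energy has 12.8 kcal/mol yet to fall to the minimum at the product end of the path. For the step as a whole, the calculation yields a reaction energy of -5.5 kcal/mol between the minima at the two ends of the path, in electronic energy at B3LYP-D3(BJ)/def2-SVP in the gas phase.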